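What can be read off the drawing before any number is asked for? The reactant `[CH2:6]=[C:7](C)C[N:2](C)[CH:1]=O` holds a nitrogen, N2, that carries a methyl group, a formyl group whose carbon is C1, and a methylene link to C7. C7 bears a methyl group of its own and is doubly bonded to the terminal methylene carbon C6. The product `C[N:2]1C[C:7]1(C)[CH2:6][CH:1]=O` is a three-membered ring of N2, C7 and the old methylene link, with a side chain on C7 that runs through C6 to the aldehyde carbon C1. In labels the step is `C[C:7](C[N:2](C)[CH:1]=O)=[CH2:6]>>C[C:7]1([CH2:6][CH:1]=O)C[N:2]1C`. Two new bonds appear: C1-C6 forms and N2-C7 forms. The bond N2-C1 breaks, and C7-C6 drops to a single bond. The reacting atoms C1, N2, C7 and C6 make up a ring of four atoms at the transition state.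

What would one guess from this alone? The forecaster reasoned that C6 would reach toward the carbonyl carbon C1 at the outset, and it reasoned that the amide bond would hold on for longer. It therefore expected C1-C6 to change before N2-C1. The forecaster thought that the closure of N2 onto C7 would come mainly beyond the saddle point, so that the single climb should have a two-stage character. The forecaster argued that an amide, a double bond and a small ring all count against the product, so that the product should lie high and the transition state should be late. The barrier was expected to be very high for a thermal rearrangement of a neutral molecule.

Before any of this can be tested, two conventions have to be fixed. On the energies, barriers are counted from the minimum at the reactant end of the path; unless something else is named they are given in electronic energy, in the gas phase, at B3LYP-D3(BJ)/def2-SVP. On the bonds, by bond order is meant the Wiberg bond order in the IAO basis.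

The point to inspect is the top of the path, where all three bonds that form or break in the four-membered ring can be looked at side by side. There, 52% into the stretch of the path in which the bonds change, the electronic energy at B3LYP-D3(BJ)/def2-SVP in the gas phase stands at 68.4 kcal/mol above the minimum at the reactant end of the path; C1-C6 is 1.79 Å long (bond order 0.63), N2-C7 is 1.85 Å long (0.46), N2-C1 is 1.58 Å long (0.76). How do the two new bonds compare at this point? The calculation gives that C1-C6 is further along than N2-C7 at the transition state. And the new carbon-carbon bond against the amide bond? Here at the transition state, C1-C6 is further along than N2-C1. Where each bond passes its midpoint can be asked too: C1-C6 reaches half of its change at 46% of the stretch of the path in which the bonds change, N2-C7 reaches half of its change at 53% of that stretch, and N2-C1 reaches half of its change at 62% of that stretch. On the sequence: the blind forecast that C1-C6 would change before N2-C1 along the path has the numbers leaning its way: they put C1-C6 ahead, though not by enough on every measure for a firm call.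

Where on the way does the saddle point sit? On its position, the forecast that the transition state would be late does not hold: judged by how far the bond changes have come, the transition state is central. On the form of the path, the forecast that the path would run in two stages does not hold: the path runs in one stage.

What is left to look at near the product end is the departing amide bond and the closed ring. The calculation gives that 99% into the stretch of the path in which the bonds change, the electronic energy at B3LYP-D3(BJ)/def2-SVP in the gas phase stands at 42.2 kcal/mol above the minimum at the reactant end of the path; C1-C6 is 1.55 Å long (bond order 0.95), N2-C7 is 1.46 Å long (0.93), N2-C1 is 2.17 Å long (0.15).

How high is the climb, then? The path itself gives a barrier of 68.4 kcal/mol in electronic energy above the minimum at the reactant end of the path at B3LYP-D3(BJ)/def2-SVP in the gas phase. A second energy on the same geometries gives a barrier of 67.5 kcal/mol in electronic energy above the minimum at the reactant end of the path at ωB97M-V/def2-TZVP//B3LYP-D3(BJ)/def2-SVP in the gas phase. On the height, the blind forecast of 45.0 kcal/mol for the barrier in electronic energy above the minimum at the reactant end of the path at B3LYP-D3(BJ)/def2-SVP in the gas phase came out 23.4 kcal/mol too low.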